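What happens in `Br[C:9](=[CH2:6])[CH:4]=[O:3].CCO[CH:1]=[CH2:7]>>CCO[C@@H:1]1[O:3][CH:4]=[C:9](Br)[CH2:6][CH2:7]1`, and how high is the barrier?

The bonds change in a ring of six atoms at the saddle point: going round, C6, C7, C1, O3, C4, C9 and back to C6. Now see where those atoms come from. Four of them belong to the bromo aldehyde. O3 is the carbonyl oxygen, C4 is the aldehyde carbon with its one hydrogen, C9 is the neighbouring carbon that carries the bromine, and C6 is the methylene end, double-bonded to C9. So this partner offers a chain of four atoms, O3, C4, C9 and C6, with a double bond at each end and a single bond in the middle. The other two atoms belong to the vinyl ether. C1 carries the ethoxy group and one hydrogen, and C7 is the methylene end, double-bonded to C1.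

Now read the product against that. C6-C7 forms between the two methylene ends, and O3-C1 forms between the carbonyl oxygen and the carbon bearing the ethoxy group, so two bonds form and the two partners become one ring. C7-C1 drops to a single bond. C6-C9 drops to a single bond, and C4-O3 drops to a single bond as well. C9-C4 rises to a double bond, and that double bond, with the bromine still on C9, is the one left in the ring as drawn. C1 ends up joined to O3, C7, the ethoxy oxygen and a hydrogen, which makes it a stereocentre. All of these changes lie in the same step, and its transition state is exo. What remains is the height of that saddle point.

Each number in a solvent rests on single points at the gas-phase geometries, in electronic energy at B3LYP-D3(BJ)/def2-SVP, and is set against the gas phase; the barrier is counted from the complex of the two partners; up to 0.5 kcal/mol counts as about the same. For the passage over this saddle point, the calculation arrives at a barrier of 12.8 kcal/mol in the gas phase. Acetonitrile lowers the barrier by 1.8 kcal/mol in the conductor-like model and lowers it by 2.5 kcal/mol in SMD. Toluene lowers the barrier by 0.9 kcal/mol in the conductor-like model and lowers it by 1.6 kcal/mol in SMD. Acetonitrile leaves the barrier 0.9 kcal/mol below where toluene leaves it, both in the conductor-like model. By charge is meant the IAO charge. The labelled atoms are the six ring atoms named above, C1, O3, C4, C9, C6 and C7, and at them C6-C7 and O3-C1 form, C9-C4 rises to a double bond, and C6-C9, C4-O3 and C7-C1 each drop to a single bond. The labelled atoms bear 0.11 e more charge, whatever its sign, at the transition state than at the reactant end of the path. Take 100 steps computed alike whose labelled atoms bear over 0.10 e more charge, signs aside, at the transition state: acetonitrile in the conductor-like model lowers the barrier in 64 of them, leaves it about the same in 21 and raises it in 15; this step is among the 64 with the lower barrier; in SMD acetonitrile lowers this step's barrier.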